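`Fc1cc[n:5][c:6]([N:8]=[N+:2]=[N-:9])c1`

How high is the barrier of this step, and which of its numbers should I quote?

Let us start with what the drawing shows. The azide group sits on C6, and its chain runs from N8 through N2 to the end atom N9. Right next to C6 stands the ring nitrogen N5, and the fluorine sits on the ring carbon opposite N5. Here is the step as drawn: `Fc1cc[n:5][c:6]([N:8]=[N+:2]=[N-:9])c1>>Fc1cc[n:5]2[n:9][n:2][n:8][c:6]2c1`. As drawn, from left to right, this step is an azide-tetrazole ring closure. One bond forms, N5-N9, and none breaks. The product carries a five-membered ring fused to a six-membered ring.

Now reason as someone who has only the drawing. The forecaster reasoned that the climb would come from bending the azide chain until N9 could reach N5. It reasoned that N5 would also cost the six-membered ring some stabilisation by giving up its lone pair. The forecaster expected the growing tetrazole ring to pay part of that back. The forecaster expected the fluorine to make N5 a slightly poorer nucleophile and to raise the barrier a little. For the energy of the whole step, one would expect the new bond and the new ring to be nearly cancelled by what the azide and the six-membered ring give up. That should leave the product slightly below the reactant. The forecaster expected the fluorine to trim that release of energy a little.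

Time for the calculation, and first for its terms. The level is ωB97M-V/def2-TZVP//B3LYP-D3(BJ)/def2-SVP in the gas phase and the energies are given in electronic energy, unless something else is named; a barrier is counted from the reactant at its lowest located minimum. The saddle point stands at a barrier of 20.4 kcal/mol in electronic energy above the reactant at its lowest located minimum at ωB97M-V/def2-TZVP//B3LYP-D3(BJ)/def2-SVP in the gas phase. On the height of the climb, the blind forecast of 22.0 kcal/mol for the barrier in electronic energy above the reactant at its lowest located minimum at ωB97M-V/def2-TZVP//B3LYP-D3(BJ)/def2-SVP in the gas phase came out 1.6 kcal/mol too high, which counts as a hit.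

That is one way of quoting the barrier, and we can now walk through the others, one kind of energy at a time. Zero-point energy comes first and brings a barrier of 19.9 kcal/mol in electronic energy with zero-point energy above the reactant at its lowest located minimum at ωB97M-V/def2-TZVP//B3LYP-D3(BJ)/def2-SVP in the gas phase. Enthalpy comes next, with a barrier of 19.3 kcal/mol in enthalpy above the reactant at its lowest located minimum at ωB97M-V/def2-TZVP//B3LYP-D3(BJ)/def2-SVP in the gas phase. The harmonic treatment shows a barrier of 20.7 kcal/mol in free energy (harmonic, 1 atm) above the reactant at its lowest located minimum at ωB97M-V/def2-TZVP//B3LYP-D3(BJ)/def2-SVP in the gas phase. Treating the low modes after Grimme brings a barrier of 20.5 kcal/mol in free energy (low modes after Grimme, 1 atm) above the reactant at its lowest located minimum at ωB97M-V/def2-TZVP//B3LYP-D3(BJ)/def2-SVP in the gas phase.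

One choice remains. The standard state of a free energy says what it refers to: a fixed pressure for a gas, a fixed concentration for dissolved molecules. On the concentration footing, the harmonic treatment shows a barrier of 20.7 kcal/mol in free energy (harmonic, 1 M) above the reactant at its lowest located minimum at ωB97M-V/def2-TZVP//B3LYP-D3(BJ)/def2-SVP in the gas phase. The low-mode treatment brings a barrier of 20.5 kcal/mol in free energy (low modes after Grimme, 1 M) above the reactant at its lowest located minimum at ωB97M-V/def2-TZVP//B3LYP-D3(BJ)/def2-SVP in the gas phase.

So whichever of these you quote, name its kind with it. Where does the step lead? The minima show a reaction energy in electronic energy between the minima at the two ends of the path at ωB97M-V/def2-TZVP//B3LYP-D3(BJ)/def2-SVP in the gas phase that comes to -2.6 kcal/mol. The geometry method reports a reaction energy in electronic energy between the minima at the two ends of the path at B3LYP-D3(BJ)/def2-SVP in the gas phase that comes to 3.0 kcal/mol. The relaxed molecules show a reaction energy in electronic energy between the separate, relaxed molecules of the two sides at ωB97M-V/def2-TZVP//B3LYP-D3(BJ)/def2-SVP in the gas phase that comes to -2.7 kcal/mol. The blind forecast of -4.0 kcal/mol for the reaction energy in electronic energy between the separate, relaxed molecules of the two sides at ωB97M-V/def2-TZVP//B3LYP-D3(BJ)/def2-SVP in the gas phase came out 1.3 kcal/mol too low, which counts as a hit.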